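Which bonds change in this step, and what does it come to in energy?

Take the drawing in front of you: `O=[N+]([O-])c1ccc([C:4](=[O:1])[N-:7][N+:9]#[C:2]c2ccccc2)cc1>>O=[N+]([O-])c1ccc(-[c:4]2[o:1][c:2](-c3ccccc3)[n:9][n:7]2)cc1`

The step drawn here, read from left to right, is a ring closure of an N-acyl nitrile imine to a 1,3,4-oxadiazole.

Start at the two reacting ends of the left-hand molecule. C4 is a carbonyl carbon, doubly bonded to O1, and it bears a phenyl ring with a nitro group at the para position. C2 stands at the far end of the chain and bears an unsubstituted phenyl ring. Two nitrogens lie between these carbons: N7 carries a negative formal charge, N9 carries a positive one, and N9 is triply bonded to C2. The molecule is an open chain between its two aryl groups, and it is neutral overall once the charges of the nitro group are counted in.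

The right-hand side is also a single molecule, the oxadiazole. It holds a five-membered ring of one oxygen, two nitrogens and two carbons.

One new bond makes that ring: C2-O1 forms, joining the carbonyl oxygen to the far end of the chain. No bond is lost outright. Read in one Kekulé drawing of the ring, C4-O1 drops to a single bond and N7-C4 rises to a double bond. C2-N9 is a double bond there, where the left-hand side has it triple. The formal charges on N7 and N9 are gone on the right-hand side.

Everything here is at B3LYP-D3(BJ)/def2-SVP in the gas phase, the geometries and harmonic frequencies too; the class is one in which one molecule becomes another; for both reaction energies the reactant side's energy is taken off the product side's: a difference between the reactant and the product, each at its lowest located minimum; each species counts as an ideal gas at 1 atm, 298.15 K. This step's reaction energy: -31.1 kcal/mol in electronic energy, -27.3 kcal/mol in free energy; the correction is +3.8 kcal/mol. The correction splits into +0.7 kcal/mol from zero-point energy and thermal enthalpy and +3.1 kcal/mol from the entropy term. For the 14,077 computed steps of whatever class in which one molecule becomes another, the largest with 26 non-hydrogen atoms, around a median of 0.0 kcal/mol, four in five of the corrections lie from -1.7 kcal/mol to +2.8 kcal/mol; a step of an unknown class can go by its electronic reaction energy alone, give or take 2.8 kcal/mol. For the 134 steps counted in this class alone the correction has a median of +3.7 kcal/mol and spans +3.3 kcal/mol to +4.4 kcal/mol in four cases of five; this step's own correction lies inside that range. Knowing the class sharpens the estimate: add 3.7 kcal/mol to the electronic reaction energy of a further step to reach the one in free energy, margin 0.7 kcal/mol (how far that range reaches from its median); it is the correction's spread that the margin measures: how accurate the reaction energy is at this level is another matter. This step by the coarser rule: -31.1 kcal/mol unchanged, against -27.3 kcal/mol from the calculation, a gap of 3.8 kcal/mol, outside that rule's margin of 2.8 kcal/mol. With the class's median instead, -31.1 kcal/mol plus 3.7 kcal/mol makes -27.4 kcal/mol, 0.1 kcal/mol away from the computed -27.3 kcal/mol, inside the class's margin of 0.7 kcal/mol; of the two the class's rule lands nearer. For steps of this kind the more reliable ωB97M-V/def2-TZVP puts the electronic reaction energy about 9 kcal/mol lower than B3LYP-D3(BJ)/def2-SVP does, which would make it about -40 kcal/mol for this step.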